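Which bonds have to be made and broken in `C[S@+:6]([CH2:5][CH:3]=[CH2:1])[CH-:4]C1OCCO1>>C[S:6][C@H:4](C1OCCO1)[CH2:1][CH:3]=[CH2:5]`?

The step drawn here, read from left to right, is a [2,3]-sigmatropic rearrangement of an allylic sulfonium or ammonium ylide.

The bond to make is C1-C4, and the bond to break is C5-S6. Take the left side. The molecule there is neutral overall and carries two formal charges on adjacent atoms: plus on S6, minus on C4. S6 bears three carbon groups: a methyl group, C4 and C5. C5 is a methylene carbon joined to C3; C3 carries one hydrogen and is double-bonded to C1, a terminal methylene end. C4 has one hydrogen and a five-membered ring holding two oxygen atoms and three carbon atoms; the ring carbon bonded to C4 stands between the two oxygens. On the right side the molecule has no formal charges. S6 is a neutral sulfur with two carbon partners, the methyl group and C4. C4 is a stereocentre bearing S6, hydrogen, the ring carbon and C1. C1 is a methylene carbon linked to C3. C1-C3 drops to a single bond, C3-C5 rises to a double bond, and C5 is the terminal methylene end.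

Electronic energies in the gas phase are used throughout; reaction energies are differences between the reactant and the product, each at its lowest located minimum; one set of geometries, optimised at B3LYP-D3(BJ)/def2-SVP, serves both levels. From B3LYP-D3(BJ)/def2-SVP to B3LYP-D3(BJ)/def2-TZVP this step's reaction energy goes from -53.2 kcal/mol to -46.9 kcal/mol: the reaction energy shifts by +6.3 kcal/mol. Over 67 counted steps of this class, the shift has a median of +5.5 kcal/mol, eight of ten from +1.5 kcal/mol to +6.6 kcal/mol; this step, not one of those counted, lies inside that span. On a further step of the class, the reaction energy at B3LYP-D3(BJ)/def2-TZVP is estimated as the one at B3LYP-D3(BJ)/def2-SVP plus 5.5 kcal/mol, usually to within 4.0 kcal/mol (how far that span reaches from its median); such a margin covers the move from one level to the other and says nothing of the error left at the second; 4.0 kcal/mol of margin on a median of 5.5 kcal/mol is more than half: what carries to a further step is the direction of the shift more than its size. For this step the rule yields -53.2 kcal/mol plus 5.5 kcal/mol, that is -47.7 kcal/mol, against -46.9 kcal/mol at B3LYP-D3(BJ)/def2-TZVP; the two values lie 0.8 kcal/mol apart, inside the margin; if the 5.5 kcal/mol is left out, the gap comes to 6.3 kcal/mol.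

How often such an estimate holds was counted on some computed cases of the class; for further cases it may hold less often.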